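A ring of four reacting atoms: that was what the forecaster pictured on seeing the structures. I follow its line before I look at any number.

The reactant is `C/C(N)=C(\N)C(=O)O`. Its labelled form is `C/[C:4](=[C:3](\N)[C:2](=O)O)[NH2:9]`. N9 is the amino nitrogen on C4. C2 is the carboxyl carbon on C3. The products are `C[C:4]#[C:3]N` and `[NH2:9][C:2](=O)O`. I read the changes off the drawing. C2-N9 forms. C2-C3 breaks. C4-N9 breaks. The four atoms C2, C3, C4 and N9 make up the ring.

Now the forecast itself. The forecaster reasoned that a four-membered arrangement of forming and breaking bonds would give poor orbital overlap, and it reasoned that the barrier should be high for that. It thought the carboxyl carbon would be a natural target for the lone pair on nitrogen. It thought the second amino group would support the emerging triple bond by donation. The forecaster judged this help to be limited. It reasoned that the reactant would give up a carbon-carbon single bond and a conjugated system. The forecaster expected the transition state to look like the products on those grounds. It pictured the attack of nitrogen on the carboxyl carbon as the leading event, so the new bond to nitrogen should already be fairly short. The old bond from nitrogen to the alkene carbon was expected to be well stretched.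

Now I go through the optimised saddle point bond by bond.

I start with the new bond. The saddle point has C2-N9 at 1.50 Å at the transition state, on its way to C2-N9 at 1.36 Å at the product end of the path. On this distance, the blind forecast of 1.75 Å for C2-N9 at the transition state is 0.25 Å longer than the calculated value.

Next, the bond that nitrogen leaves. The path starts with C4-N9 at 1.36 Å at the reactant end of the path, and the saddle point shows C4-N9 at 2.14 Å at the transition state. The forecast of 1.85 Å for C4-N9 is 0.29 Å shorter than the calculated value.

The third bond is the carbon-carbon one. I find C2-C3 at 1.46 Å at the reactant end of the path and then C2-C3 at 1.76 Å at the transition state.

How far has each bond come? I need a convention here: the bond orders are of Wiberg's kind, in the IAO basis and the charges are IAO charges, at B3LYP-D3(BJ)/def2-SVP. By that count, C2-N9 has covered 72% of the way to its product bond order at the transition state, and C4-N9 has covered 77% of the way to its product bond order. For the carbon-carbon bond, C2-C3 has covered 50% of the way to its product bond order. I also note C3-C4 with a bond order of 1.96. Over the set, the three forming and breaking bonds have made 66% of their change in bond order on average. As to where the saddle point lies on the path, the blind forecast that the transition state would be late holds: this is a late transition state.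

What remains is the height. One convention for the energies: the level is ωB97M-V/def2-TZVP//B3LYP-D3(BJ)/def2-SVP in the gas phase and the energies are given in electronic energy, unless something else is named; a barrier is counted from the minimum at the reactant end of the path. The ends of the path are separated by a 25.0 kcal/mol reaction energy in electronic energy between the minima at the two ends of the path at ωB97M-V/def2-TZVP//B3LYP-D3(BJ)/def2-SVP in the gas phase. The climb comes out as an 86.1 kcal/mol barrier in electronic energy above the minimum at the reactant end of the path at ωB97M-V/def2-TZVP//B3LYP-D3(BJ)/def2-SVP in the gas phase. For that height, the blind forecast of 58.0 kcal/mol for the barrier in electronic energy above the minimum at the reactant end of the path at ωB97M-V/def2-TZVP//B3LYP-D3(BJ)/def2-SVP in the gas phase lies 28.1 kcal/mol under the calculated value.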